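`Clc1ccc(CSC[C:4](c2c[nH]c3ccccc23)=[O:2])cc1.[IrH+:7]1<-2<-3<-4<-5(<-[NH:1](C)CC[O:6]1)<-[cH]1[cH]5[cH]2[cH]4[cH-]31`

The organic partner is a ketone: carbonyl carbon C4 is bound to O2, to an indole ring through a carbon of its nitrogen-bearing ring, and to a methylene that runs on to a thioether sulfur, another methylene and a benzene ring with chlorine para to that chain. The indole keeps its nitrogen-hydrogen group throughout. Here's the whole step: `Clc1ccc(CSC[C:4](c2c[nH]c3ccccc23)=[O:2])cc1.[IrH+:7]1<-2<-3<-4<-5(<-[NH:1](C)CC[O:6]1)<-[cH]1[cH]5[cH]2[cH]4[cH-]31>>Clc1ccc(CSC[C@@H:4](c2c[nH]c3ccccc23)[OH:2])cc1.[Ir+:7]1<-2<-3<-4<-5([N:1](C)CC[O:6]1)<-[cH-]1[cH]5[cH]2[cH]4[cH]13`. In kind, the step is a transfer of two hydrogens, one from iridium and one from nitrogen, to a carbonyl group. As drawn, C4-H7 and O2-H1 form, and Ir7-H7 and N1-H1 break. Behind the geometries and energies stands a neural network potential, OrbMol v2.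

Now the catalyst side. In the starting complex Ir7 carries cyclopentadienyl and an amino alkoxide. The amino alkoxide is a chelate: N1 and O6 both sit on Ir7, linked by an ethylene chain, and N1 also carries a methyl group and H1. H7 sits directly on Ir7. Reading the notation, note this: arrows in the drawing mark atoms through which ligands lend electrons to the metal, and neighbouring carbons with arrows are held side-on as one unit. On the end side, the ketone has become a secondary alcohol with a defined stereocentre at C4, and N1 is an amido nitrogen with its methyl and its chain.

The drawing leaves things open, so here are my questions. What is the total charge? The whole is neutral, as the charges drawn on the metal and on its ring cancel. Do the partners travel apart or as a pair? The two drawn molecules lie together as one complex at the start and at the end. How do the ketone and the catalyst sit against each other? The aromatic ring on C4 points away from the ring ligand of Ir7, and the opposite arrangement was not computed. How far along are the hydrogens at the top? At the transition state the hydride lies nearer to carbon than to the metal but still bridges both, and the proton is on the move.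

Now the shape, starting with the hydrogens leaving the catalyst. Ir7-H7 is 1.59 Å in the reactant form and 1.87 Å at the transition state. N1-H1 is 1.02 Å in the reactant form and 1.22 Å in the transition state. Then their arrival. C4-H7 passes from 1.23 Å at the saddle point to 1.10 Å in the product form. O2-H1 is 0.97 Å in the product form. No length is given for O2-H1 in the transition state, where the method is less sure.

The heavy atoms come along too. O2-C4 passes from 1.22 Å through 1.34 Å in the transition state to 1.42 Å. Ir7-N1 goes from 2.15 Å through 2.08 Å at the transition state to 1.93 Å. At the transition state Ir7-O6 stands at 1.99 Å; it is 2.05 Å in the reactant form and 1.96 Å in the product form. For the geometry of the transfer, the angle Ir7-H7-C4 is 151° at the saddle point, and at the saddle point the angle N1-H1-O2 comes to 169°.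

On to the energies. OrbMol v2 was fitted to ωB97M-V/def2-TZVPD; a small network taught at this level on like steps corrected the electronic energies. Zero-point energy is left out of the electronic energies, while a hydrogen moves in this step. Values are gas-phase electronic energy, measured from the starting minimum. Going forward takes a climb of 26.5 kcal/mol to the saddle point. The barrier counts from a single arrangement and conformer of the partners, and a lower one may exist. Counted from the start, the final form is 12.5 kcal/mol higher. Just this step of the cycle was calculated.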